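`CC(=O)[C:4]#[N+:8][N-:7]C.C[C@@H](C(F)(F)F)[CH:2]=[O:1]`

Bonds to track, by label, are C4-O1, N7-C2, C4-N8 and O1-C2, in this reaction: `CC(=O)[C:4]#[N+:8][N-:7]C.C[C@@H](C(F)(F)F)[CH:2]=[O:1]>>CC(=O)[C:4]1=[N:8][N:7](C)[C@@H:2]([C@@H](C)C(F)(F)F)[O:1]1`. The step drawn here, read from left to right, is a 1,3-dipolar cycloaddition of a nitrile imine to a carbonyl group. One molecule on the left is an open chain: an acetyl group on C4, C4 triply bonded to N8, N8 singly bonded to N7, and a methyl group on N7. The drawing puts a formal plus charge on N8 and a formal minus charge on N7. The other molecule on the left is an aldehyde: C2 is the carbonyl carbon, double-bonded to O1, with one hydrogen, and its remaining neighbour is a stereocentre bearing a hydrogen, a methyl group and a trifluoromethyl group. The right side is one neutral molecule with a ring of five atoms, running C4, N8, N7, C2, O1 and back to C4. New on the product side are C4-O1, which joins the aldehyde oxygen to the acetyl-bearing carbon, and N7-C2, which joins the methylated nitrogen to the former carbonyl carbon. No bond is gone outright. C4-N8 is drawn triple on the left and double in the ring. O1-C2 drops to a single bond. N8 and N7 carry no formal charge in the product. In the ring, C4 has the acetyl group as its one substituent, N7 has its methyl group, and C2 has a hydrogen and the side chain with the trifluoromethyl group. C2 is a drawn stereocentre in the product, unmarked in the aldehyde. Electronic energies in the gas phase are used throughout; the geometries come from B3LYP-D3(BJ)/def2-SVP and stay the same at both levels; each reaction energy is taken between the separate, relaxed molecules of the two sides. This step's reaction energy is -46.6 kcal/mol at B3LYP/def2-SVP and -53.7 kcal/mol at B3LYP-D3(BJ)/def2-SVP; that is a shift of -7.1 kcal/mol. Among the 67 steps counted for this class, the shift has its median at -6.0 kcal/mol; -8.0 kcal/mol to -4.3 kcal/mol holds eight of ten; this step, one of those counted, lies inside that span. For a further step of this class, its reaction energy at B3LYP/def2-SVP less 6.0 kcal/mol stands for the one at B3LYP-D3(BJ)/def2-SVP, with a margin of 2.0 kcal/mol, as far as that span reaches from the median; the margin is on the shift between the two levels alone, not on how accurate either level is. For this step the rule yields -46.6 kcal/mol less 6.0 kcal/mol, that is -52.6 kcal/mol, against -53.7 kcal/mol at B3LYP-D3(BJ)/def2-SVP; 1.1 kcal/mol apart, inside the margin.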